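The lactone `O=[C:8]1[CH2:9][CH:6]=[C:5](c2ccccc2F)[CH2:1][O:2]1` is a six-membered ring. Its ester oxygen O2 stands between the carbonyl carbon C8 and the methylene carbon C1. On its other side C8 is joined to a second methylene carbon, C9, and C9 is joined to C6. C6 carries one hydrogen and is double-bonded to C5. C5 bears the ring's only substituent, a fluorophenyl group with the fluorine in the ortho position, and C5 is joined to C1, which closes the ring. The reacting atoms thus include both neighbours of the ester oxygen, and the aryl group sits directly on one end of the ring double bond.

Two bonds break as drawn, C9-C8 and C1-O2. C9-C6 rises to a double bond, C5-C1 rises to a double bond, O2-C8 rises to a double bond, and C6-C5 drops to a single bond. The atoms C8 and O2 leave with the carbonyl oxygen as carbon dioxide, `O=C=O`. The other fragment is the diene `[CH2:9]=[CH:6][C:5](=[CH2:1])c1ccccc1F`, in which the fluorophenyl group remains on C5 and the two methylene ends are C1 and C9.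

As drawn, from left to right, this step is a retro-hetero-Diels-Alder loss of carbon dioxide from a 3,6-dihydro-2-pyranone to a diene.

From the structures alone one would expect a step of some difficulty. The forecaster reasoned that this extrusion of carbon dioxide would be a thermally demanding step. It reasoned that the fluorophenyl group on C5 would extend the conjugation of the diene and, mistakenly, that the group should stabilise developing radical or ionic character at both C5 and C1 (a charge or radical at C1 spreads to C6, not onto C5 or into its aryl group). The barrier was thought to come out somewhat lower on that account than for an unsubstituted lactone. The ortho fluorine was thought to do little beyond a small inductive pull.

The forecaster reasoned that C1-O2 would be the bond further stretched at the transition state. It argued that this allylic and polar bond would be assisted by the lone pairs on O2 as the carbonyl turned into linear carbon dioxide. The forecaster thought that C9-C8 would lag as a plain carbon-carbon single bond next to a carbonyl. Both bonds were expected to break within a single event through one saddle point with no intermediate. The forecaster inferred that the transition state should lie midway between reactant and product because the strong new bonds of carbon dioxide should balance the lost ring bonds.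

The path can now be followed from the reactant end to the product end, and two conventions govern what is read along it. Unless something else is named, an energy here is an electronic energy at B3LYP-D3(BJ)/def2-SVP in the gas phase, and a barrier is counted from the minimum at the reactant end of the path. The bond orders are of Wiberg's kind, in the IAO basis and the charges are IAO charges.

The two ring bonds that break are what to look at, close to the reactant end of the stretch. 4% into the stretch of the path in which the bonds change, the electronic energy at B3LYP-D3(BJ)/def2-SVP in the gas phase stands at 14.4 kcal/mol above the minimum at the reactant end of the path; C9-C8 is 1.53 Å long (bond order 0.93), C1-O2 is 1.64 Å long (0.83).

How do the same two bonds stand at the top of the climb? The transition state comes at 52% of the stretch of the path in which the bonds change. 52% into the stretch of the path in which the bonds change, the electronic energy at B3LYP-D3(BJ)/def2-SVP in the gas phase stands at 41.4 kcal/mol above the minimum at the reactant end of the path; C9-C8 is 1.80 Å long (bond order 0.58), C1-O2 is 2.18 Å long (0.29).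

The calculation arrives at a barrier in electronic energy above the minimum at the reactant end of the path at B3LYP-D3(BJ)/def2-SVP in the gas phase that comes to 41.4 kcal/mol. Beside it stands a barrier in electronic energy above the minimum at the reactant end of the path at ωB97M-V/def2-TZVP//B3LYP-D3(BJ)/def2-SVP in the gas phase that comes to 46.7 kcal/mol. For the height of the climb, the blind forecast of 37.0 kcal/mol for the barrier in electronic energy above the minimum at the reactant end of the path at B3LYP-D3(BJ)/def2-SVP in the gas phase was 4.4 kcal/mol too low.

Now the place of the saddle point between the two ends. The blind forecast that the transition state would be central holds: judged by how far the bond changes have come, the transition state is central. On the profile as a whole, the forecast that the path would run in one stage holds: the path runs in one stage.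

Then the sequence of the two ring bonds, each taken at the place where its change is at the midpoint. C1-O2 is half changed at 41% of the stretch of the path in which the bonds change, and C9-C8 is half changed at 58% of that stretch. C1-O2 is further along than C9-C8 at the transition state. The blind forecast that C1-O2 would change before C9-C8 along the path holds: along the path C9-C8 lags behind C1-O2.

Beyond the saddle point the same two bonds remain the thing to read, now close to the far side of the stretch. 97% into the stretch of the path in which the bonds change, the electronic energy at B3LYP-D3(BJ)/def2-SVP in the gas phase stands at 20.9 kcal/mol above the minimum at the reactant end of the path; C9-C8 is 2.35 Å long (bond order 0.09), C1-O2 is 2.45 Å long (0.03).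

The point at 97% of that stretch is not the path's end: its energy stands 19.5 kcal/mol above the minimum at the product end of the path. The step has a 1.4 kcal/mol reaction energy in electronic energy between the minima at the two ends of the path at B3LYP-D3(BJ)/def2-SVP in the gas phase.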